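`Fc1ccccc1[C:2]#[N+:5][S-:6].CO[C:1]#[CH:7]>>CO[c:1]1[s:6][n:5][c:2](-c2ccccc2F)[cH:7]1`

`Fc1ccccc1[C:2]#[N+:5][S-:6].FC(F)[C:1]#[CH:7]>>Fc1ccccc1-[c:2]1[n:5][s:6][c:1](C(F)F)[cH:7]1`

The two reactions drawn here belong to one class: read from left to right, each is a 1,3-dipolar cycloaddition of a nitrile sulfide to an alkyne.

The single change between the two structures is the group on C1: the methoxy member carries a methoxy group there, bound through its oxygen, and the difluoromethyl member carries a difluoromethyl group, bound through a carbon that bears two fluorines and one hydrogen. The nitrile sulfide is the same molecule in each member: C2 is triply bonded to N5, and N5 is bonded to S6, with a formal positive charge on N5 and a formal negative charge on S6. C2 bears a phenyl ring with a fluorine on the carbon ortho to the point of attachment. The partner in each member is a terminal alkyne with the triple bond C7-C1, in which C7 bears the hydrogen and C1 the varied group. Two bonds form: C2-C7 joins the nitrile carbon to the terminal alkyne carbon, and S6-C1 joins the sulfur to the substituted alkyne carbon. No bond breaks in either drawing; C2-N5 and C7-C1, triple in the reactants, stand as ring bonds in the products. The varied group sits directly on C1, an atom that gains a new bond. Each product is an isothiazole, a five-membered ring with sulfur and nitrogen adjacent. Its ring atoms, in sequence, are S6, N5, C2, C7 and C1; the fluorophenyl ring stands on C2, C7 keeps its hydrogen, and the varied group stands on C1, next to S6.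

Electronic energy and the level B3LYP-D3(BJ)/def2-SVP apply to every barrier here; both members' barriers are counted from the separated molecules; a gap is called only where it is larger than 1.0 kcal/mol; one set of geometries, from the gas phase, serves both media.

In the gas phase the barrier is 8.1 kcal/mol for the methoxy member and 4.9 kcal/mol for the difluoromethyl member: the two lie 3.2 kcal/mol apart, and the difluoromethyl member has the lower barrier.

The barriers in a conductor-like polarizable continuum model of toluene are 9.2 kcal/mol for the methoxy member and 6.0 kcal/mol for the difluoromethyl member: the difluoromethyl member has the lower barrier, by 3.2 kcal/mol.

From the gas phase to the conductor-like model of toluene the methoxy member's barrier moves by +1.1 kcal/mol and the difluoromethyl member's by +1.1 kcal/mol; the gap, the difluoromethyl member's barrier less the methoxy member's, stays at -3.2 kcal/mol: unchanged to the tenth.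

Taking the counted pairs of the class together, 343 pairs of 273 reactions, the sizes of the moves have these medians: 1.2 kcal/mol for a barrier, 0.1 kcal/mol for a gap; for eight of ten gaps the move is 0.3 kcal/mol or less; 116 of the pairs have a gap that is called in the gas phase: in the conductor-like model of toluene the order is kept in 105 of these, turned round in none and too close to call in 11; this pair is among those counted.

Where a further pair of the class comes in, take the gap in the gas phase as the estimate of the gap in the conductor-like model of toluene, usually to within 0.3 kcal/mol; the barriers themselves move at least twice as far: 1.2 kcal/mol in the median against 0.1 kcal/mol; how true the continuum model is lies outside these numbers.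

For this pair the gap's move is 0.0 kcal/mol: within the 0.3 kcal/mol that covers eight cases of ten; the difluoromethyl member has the lower barrier in the gas phase and in the conductor-like model of toluene alike: the order holds.

How often such an estimate holds was counted on some computed cases of the class; for further cases it may hold less often.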